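`c1(C([N:5](C)[C@H:7]2[CH2:8][C@@H:4]([c:2]3[nH]c(-c4c(C)ncn4C4CCC4)nn3)[O:1][CH2:3][CH2:6]2)=O)cc(C(F)(F)F)ccc1`

The oxygen ring C4-C8-C7-C6-C3-O1 is the part that moves in this molecule, and here it is in full: `c1(C([N:5](C)[C@H:7]2[CH2:8][C@@H:4]([c:2]3[nH]c(-c4c(C)ncn4C4CCC4)nn3)[O:1][CH2:3][CH2:6]2)=O)cc(C(F)(F)F)ccc1`

C4 carries the triazole through C2, and C7 carries the amide nitrogen N5, with C8 lying between them. N5 bears a methyl and a benzoyl group with a trifluoromethyl on its aromatic ring. The triazole in turn carries an imidazole with a methyl on carbon and a cyclobutyl ring on nitrogen.

What happens here is a tetrahydropyran ring passing out of its chair. C2 on C4 is equatorial and N5 on C7 is equatorial in the starting chair. The energies and structures stem from a neural network potential named OrbMol v2.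

The forecaster took the starting chair as the best case for this ring, because neither large group suffered axial crowding, and reasoned that leaving it would cost mostly torsional strain. The shorter carbon-oxygen bonds and the bare oxygen O1 seemed to relieve some eclipsing around C4-O1-C3, which put the cost a little below that of the all-carbon ring. At the saddle, with ring atoms drawn toward a plane, a large group was pushed toward a pseudoaxial direction, and the tertiary amide was thought to resist that through crowding with the hydrogens on C6 and C8, adding a small penalty to the barrier. In the twist-boat, a well-chosen twist seemed able to keep both groups pseudoequatorial, leaving the end point little extra strain. The triazole hydrogen on nitrogen might also reach toward O1 or the amide carbonyl in the gas phase, and the forecaster thought such a contact could lower the end energy a little. The far cyclobutyl imidazole and trifluoromethyl aryl groups were set down as spectators.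

Now for the calculation, where every bond stays in place along the path and the start and the end share one drawing. A chair lies at the start and a twist-boat at the end. The potential was trained to match ωB97M-V/def2-TZVPD. In the chair the total pucker of the ring is 0.57 Å, at the top of the barrier 0.58 Å, in the twist-boat 0.71 Å. The measure is gas-phase electronic energy, from the first minimum. Getting out of the chair takes the ring over a barrier of 10.0 kcal/mol. The barrier is that of a single starting conformer. On the barrier the forecaster gave 10.8 kcal/mol, which is 0.8 kcal/mol too high. The second minimum sits 4.7 kcal/mol above the first. The guess for the end minus the start, 5.2 kcal/mol, came out 0.5 kcal/mol too high. The twist-boat then sits behind a return barrier of 5.3 kcal/mol. The inverted chair lies beyond this step and was left out.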